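Start with what sits where. The ylide `C/[N+:8]([CH2-:9])=[CH:4]\C` has a methyl group on C4 and two hydrogens on C9, with a third carbon, another methyl group, on N8 between them. N8 is drawn with the plus charge and C9 with the minus charge. The alkyne `COC(=O)CC[C:2]#[CH:6]` has a bare terminal carbon, C6, with its one hydrogen, while C2 carries the chain. Two methylene groups separate C2 from the ester group.

Each ylide end has to meet one alkyne carbon, and there are two ways to pair them. Two bonds form on each path, and each product is a five-membered ring containing N8. On the substituted carbon at unsubstituted carbon path, C4 meets the terminal C6 and C9 meets C2: `C/[N+:8]([CH2-:9])=[CH:4]\C.COC(=O)CC[C:2]#[CH:6]>>COC(=O)CC[C:2]1=[CH:6][C@@H:4](C)[N:8](C)[CH2:9]1`, giving `COC(=O)CC[C:2]1=[CH:6][C@@H:4](C)[N:8](C)[CH2:9]1`. On the substituted carbon at substituted carbon path, C4 meets C2 and C9 meets C6: `C/[N+:8]([CH2-:9])=[CH:4]\C.COC(=O)CC[C:2]#[CH:6]>>COC(=O)CC[C:2]1=[CH:6][CH2:9][N:8](C)[C@@H:4]1C`, giving `COC(=O)CC[C:2]1=[CH:6][CH2:9][N:8](C)[C@@H:4]1C`. In the drawn products, the ring carbon with the chain is bonded to C9 in the one and to C4 in the other. On both paths C4-N8 drops to a single bond, and the triple bond of the alkyne becomes a double bond.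

What would one guess from the drawings alone? The forecaster reasoned that the ester group would be too remote to do much, leaving a simple alkyl acetylene. The forecaster thought that orbital effects would pair C9 with C6, but only weakly. The forecaster argued that the methyl group on C4 and the chain on C2 would approach each other directly as C4-C2 formed. The forecaster reasoned that the other pairing would set each substituted atom against a bare partner. The forecaster expected that the substituted carbon at unsubstituted carbon path would have the lower barrier.

The level is ωB97M-V/def2-TZVP//B3LYP-D3(BJ)/def2-SVP in the gas phase, the energies are given in electronic energy and a barrier is counted from the separated molecules, unless something else is named. The blind forecast that the substituted carbon at unsubstituted carbon path would have the lower barrier does not hold: the barrier in electronic energy above the separated molecules at ωB97M-V/def2-TZVP//B3LYP-D3(BJ)/def2-SVP in the gas phase on the substituted carbon at unsubstituted carbon path, -2.7 kcal/mol, and that on the substituted carbon at substituted carbon path, -2.5 kcal/mol, are about the same.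

Now the two saddle points, one at a time. By bond order is meant the Wiberg bond order in the IAO basis, by charge the IAO charge, at B3LYP-D3(BJ)/def2-SVP. In each, the reacting atoms form a ring of five atoms. Take the pairing of C4 with C6: C4-C6 stands at 18% of its change in bond order at the transition state of the substituted carbon at unsubstituted carbon path, and C9-C2 stands at 17% of its change in bond order. C4-C6 and C9-C2 are about equally far along at the transition state of the substituted carbon at unsubstituted carbon path. Then the pairing of C4 with C2: C4-C2 stands at 15% of its change in bond order at the transition state of the substituted carbon at substituted carbon path, and C9-C6 stands at 17% of its change in bond order. C9-C6 and C4-C2 are about equally far along at the transition state of the substituted carbon at substituted carbon path. On where the saddle points stand along the way, the transition state is early in both paths.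

Back to the barriers, set against each other: the barrier in electronic energy above the separated molecules at ωB97M-V/def2-TZVP//B3LYP-D3(BJ)/def2-SVP in the gas phase of the substituted carbon at substituted carbon path and that of the substituted carbon at unsubstituted carbon path lie 0.2 kcal/mol apart, which counts as about the same. The substituted carbon at unsubstituted carbon path and the substituted carbon at substituted carbon path lie too close to name a winner.

As for the two products, the reaction energy in electronic energy between the separate, relaxed molecules of the two sides at ωB97M-V/def2-TZVP//B3LYP-D3(BJ)/def2-SVP in the gas phase on the substituted carbon at unsubstituted carbon path, -91.8 kcal/mol, and that on the substituted carbon at substituted carbon path, -91.8 kcal/mol, are about the same.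

Next, the atoms one by one, starting with the ylide end that bears the methyl group: the charge on C4 at the transition state of the substituted carbon at unsubstituted carbon path, -0.13 e, and that at the transition state of the substituted carbon at substituted carbon path, -0.14 e, are about the same. The methylene end C9 shows a charge of -0.35 e on C9 at the transition state of the substituted carbon at unsubstituted carbon path, beside a charge of -0.33 e on C9 at the transition state of the substituted carbon at substituted carbon path. The terminal alkyne carbon C6 has a charge of -0.27 e on C6 at the transition state of the substituted carbon at unsubstituted carbon path, beside a charge of -0.26 e on C6 at the transition state of the substituted carbon at substituted carbon path. The chain carbon C2 has a charge of -0.07 e on C2 at the transition state of the substituted carbon at unsubstituted carbon path, beside a charge of -0.09 e on C2 at the transition state of the substituted carbon at substituted carbon path.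

Last, the barrier in electronic energy above the separated molecules at B3LYP-D3(BJ)/def2-SVP in the gas phase on the substituted carbon at unsubstituted carbon path, -6.0 kcal/mol, and that on the substituted carbon at substituted carbon path, -5.6 kcal/mol, are about the same.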